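I start with the drawing: `[CH:8]#[N+:3][CH2-:4].COC(=O)c1ccc([C:1]#[CH:9])cc1>>COC(=O)c1ccc([C:1]2=[CH:9][CH:8]=[N:3][CH2:4]2)cc1`. C1 carries the aryl ring, and that ring holds the ester group para to it. C9, at the end of the triple bond, carries one hydrogen. On the other molecule, C8 carries one hydrogen and is triple-bonded to N3, which bears the positive charge. C4 is a methylene end with the negative charge, joined to N3. I count two bonds to form: C8-C9 and C4-C1. The product has a ring of five atoms.

The step drawn here, read from left to right, is a 1,3-dipolar cycloaddition of a nitrile ylide to an alkyne.

Now the expectation from the structures alone. The forecaster reasoned that the ylide was a high-lying dipole with a small gap to the alkyne. It thought the para ester group would narrow that gap further. The forecaster judged the terminal alkyne to be open to attack. From this one would expect an early transition state and a low barrier. The forecaster pictured two new carbon-carbon sigma bonds replacing pi bonds. It thought the ylide would lose its charge separation entirely. The product ring should be conjugated to the arene. So the step should run downhill.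

I commit to those two questions: how high, and how far down. Now I need a convention. The level is ωB97M-V/def2-TZVP//B3LYP-D3(BJ)/def2-SVP in the gas phase and the energies are given in electronic energy, unless something else is named; a barrier is counted from the separated molecules. For the saddle point, the calculation finds a barrier of 8.0 kcal/mol in electronic energy above the separated molecules at ωB97M-V/def2-TZVP//B3LYP-D3(BJ)/def2-SVP in the gas phase. The blind forecast of 9.0 kcal/mol for the barrier in electronic energy above the separated molecules at ωB97M-V/def2-TZVP//B3LYP-D3(BJ)/def2-SVP in the gas phase lies 1.0 kcal/mol over the calculated value and counts as a hit.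

I stay at this saddle point and change the kind of energy. Zero-point energy comes in, and I write a barrier of 8.9 kcal/mol in electronic energy with zero-point energy above the separated molecules at ωB97M-V/def2-TZVP//B3LYP-D3(BJ)/def2-SVP in the gas phase. Enthalpy is next, with a barrier of 8.6 kcal/mol in enthalpy above the separated molecules at ωB97M-V/def2-TZVP//B3LYP-D3(BJ)/def2-SVP in the gas phase. The free energy of activation is the Gibbs free energy of the saddle point minus that of the separated molecules, the quantity that enters the rate constant. The harmonic treatment comes first and gives a barrier of 19.9 kcal/mol in free energy (harmonic, 1 atm) above the separated molecules at ωB97M-V/def2-TZVP//B3LYP-D3(BJ)/def2-SVP in the gas phase. Reworking the low modes, I get a barrier of 20.8 kcal/mol in free energy (low modes after Grimme, 1 atm) above the separated molecules at ωB97M-V/def2-TZVP//B3LYP-D3(BJ)/def2-SVP in the gas phase. The standard state is the last switch. With harmonic modes I have a barrier of 18.0 kcal/mol in free energy (harmonic, 1 M) above the separated molecules at ωB97M-V/def2-TZVP//B3LYP-D3(BJ)/def2-SVP in the gas phase. With the reworked low modes I settle on a barrier of 18.9 kcal/mol in free energy (low modes after Grimme, 1 M) above the separated molecules at ωB97M-V/def2-TZVP//B3LYP-D3(BJ)/def2-SVP in the gas phase.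

Now I turn to where the step leads. I note a reaction energy of -89.9 kcal/mol in electronic energy between the minima at the two ends of the path at B3LYP-D3(BJ)/def2-SVP in the gas phase. I read a reaction energy of -92.9 kcal/mol in electronic energy between the minima at the two ends of the path at ωB97M-V/def2-TZVP//B3LYP-D3(BJ)/def2-SVP in the gas phase. I take a reaction energy of -96.0 kcal/mol in electronic energy between the separate, relaxed molecules of the two sides at ωB97M-V/def2-TZVP//B3LYP-D3(BJ)/def2-SVP in the gas phase. The blind forecast of -72.0 kcal/mol for the reaction energy in electronic energy between the separate, relaxed molecules of the two sides at ωB97M-V/def2-TZVP//B3LYP-D3(BJ)/def2-SVP in the gas phase lies 24.0 kcal/mol over the calculated value.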